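The drawing is `C[c:1]1cccc[c:6]1[N:2]([C:4](=[O:3])[c:7]1ccc(N2CCc3ccccc3C2)nc1)[CH3:5]`. At its far end a benzene ring is fused to a saturated ring, and the nitrogen of that saturated ring bonds to a pyridine ring. Across the pyridine ring lies C7, which bonds to the carbonyl carbon C4, and C4 bears O3. C4 is also bonded to N2, which completes the amide. N2 holds the methyl carbon C5 and also C6 of a second benzene ring, whose ring neighbour C1 carries a methyl group. The step is a rotation about the carbon-nitrogen bond of an N-aryl amide. O3 and C7 sit on C4 at one end of the axis, while C5 and C6 sit on N2 at the other. The pyridine ring meets the carbonyl through C4-C7, and the tolyl ring meets the nitrogen through C6-N2. Both geometries and energies come from a neural network potential named OrbMol v2. Which group lies beside O3 at each end of the step? How far does N2 fold on the way? Do the two rings on the axis stay still while it turns? What does the passage cost?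

The side of O3 is held by C5 in the form it leaves and by C6 in the form it reaches. In the form it leaves the torsion O3-C4-N2-C5 is about 0°, at the saddle point 74°, in the form it reaches about 165°. The torsion angle O3-C4-N2-C6 passes from about -155° through -59° at the transition state to about -10°. At the saddle point C5 and C6 straddle the carbonyl plane and lean toward O3. The bonds at the centre come next. In the form it leaves C4-N2 is 1.38 Å, at the saddle point 1.44 Å, in the form it reaches 1.37 Å. In the form it leaves the angle sum at N2 is 355°, at the saddle point about 340°, in the form it reaches 360°. At the saddle point C4-O3 reads 1.21 Å; it is 1.22 Å in the form it leaves and 1.22 Å in the form it reaches. The neighbouring groups join in. The group joined through C6-N2 turns as well, and the departure from flat about C6-N2 goes from about 75° through about 80° at the transition state to about 65°. C4-C7 runs from 1.49 Å in the form it leaves to 1.47 Å in the transition structure and to 1.49 Å in the form it reaches. A turn about C4-C7 comes with the motion.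

The energies belong to the same three points. The scale is gas-phase electronic energy, from the starting form. The path meets a climb of 13.9 kcal/mol to the saddle point. The path began from a single initial conformer. The step ends 3.2 kcal/mol above its start. The potential was built to copy ωB97M-V with def2-TZVPD. The form it reaches then faces a return barrier of 10.7 kcal/mol. Just one of the two paths over the top was calculated.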